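The bonds to be made and broken are named by the labels of the reaction as drawn: `[BH3-:7][NH3+:9].C[C:5](C(F)F)=[O:1]>>[BH2:7][NH2:9].C[C@@H:5](C(F)F)[OH:1]`. The step drawn here, read from left to right, is a transfer of two hydrogens from an amine borane to a carbonyl group.

Which bonds are these? H9-O1 and H7-C5 form, while H9-N9 and B7-H7 break. C5-O1 drops to a single bond. Each of the two new bonds is a bond to hydrogen, and so is each of the two that are lost.

Which molecule gives up the hydrogens? It is `[BH3-:7][NH3+:9]`, built around two heavy atoms, B7 and N9, joined by a single bond. B7 carries three hydrogens and a formal negative charge. N9 carries three hydrogens and a formal positive charge. Of these six hydrogens, two are reacting atoms, named after the atoms they start on: H7 on boron and H9 on nitrogen.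

Which molecule receives them? It is the ketone `C[C:5](=[O:1])C(F)F`. Its carbonyl carbon C5 is double-bonded to O1 and also bears a methyl group and a difluoromethyl group. O1 has C5 as its one neighbour. The two fluorines are bonded to the carbon next to C5, and that carbon keeps its own hydrogen throughout.

What is new in the products? In `C[C@H:5]([OH:1])C(F)F`, C5 bears the former H7, and O1 is now a hydroxyl oxygen bearing the former H9. C5 has four different substituents, and the product is drawn with one configuration at this centre. In `[BH2:7][NH2:9]`, B7 and N9 each keep two hydrogens and stay joined to each other, and the formal charges of the reactant are gone as drawn.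

Both barriers are electronic energies in the gas phase, counted from the complex of the two partners, on geometries from B3LYP-D3(BJ)/def2-SVP. The two molecules first bind to a complex that lies 11.2 kcal/mol below them at B3LYP-D3(BJ)/def2-SVP; the saddle point lies above that complex and 4.3 kcal/mol below the separated molecules: hence the barriers here count from the complex. Keep basis-set superposition in mind: with a double-zeta basis, partners that sit close use each other's basis functions, so the complex and the saddle point both come out a few kcal/mol too low relative to the separated molecules.

From B3LYP-D3(BJ)/def2-SVP to ωB97M-V/def2-TZVP this step's barrier goes from 6.9 kcal/mol to 10.4 kcal/mol: by +3.5 kcal/mol. That move has a median of +3.4 kcal/mol in its class (155 steps computed alike) and runs from +2.4 kcal/mol to +4.3 kcal/mol in eight of ten: this step lies inside that span. Add the class's median to a barrier at B3LYP-D3(BJ)/def2-SVP: in eight of ten or more of these steps the sum lay within 1.0 kcal/mol of the barrier at ωB97M-V/def2-TZVP; on a next step of the class allow for as much. On this step itself 6.9 kcal/mol with the median added gives 10.3 kcal/mol, 0.1 kcal/mol from the 10.4 kcal/mol at ωB97M-V/def2-TZVP: within that allowance; taken as it is, the barrier at B3LYP-D3(BJ)/def2-SVP misses that at ωB97M-V/def2-TZVP by 3.5 kcal/mol; this step is itself among the 155 steps counted.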